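`[CH3:1][OH:4].Fc1cccc(C[CH:8]=[O:9])c1>>[CH2:1]=[O:4].Fc1cccc(C[CH2:8][OH:9])c1`

`[CH3:1][OH:4].CC(C)OC[CH:8]=[O:9]>>[CH2:1]=[O:4].CC(C)OC[CH2:8][OH:9]`

The two reactions shown share their class: either one, taken from left to right as drawn, is an uncatalysed transfer of two hydrogens from an alcohol to a carbonyl group.

The 3-fluorophenyl member and the isopropoxy member differ in a single group: a 3-fluorophenyl ring in the one, an isopropoxy group in the other. The left-hand side of each reaction holds two molecules, methanol and an aldehyde. In methanol, C1 bears H1 and O4, and O4 bears H4. In the aldehyde, C8 is the carbonyl carbon and O9 the carbonyl oxygen. The right-hand side holds formaldehyde, built from C1 and O4, and a primary alcohol, which contains C8 and O9. In both members, H1-C8 and H4-O9 are the two new bonds, and H1-C1 and O4-H4 are the two that are gone. C1-O4 rises to a double bond, and C8-O9 drops to a single bond. The changed group stands on none of these atoms but on an atom next to one of them. On the left-hand side it is attached to the carbon next to C8 in the aldehyde, and on the right-hand side to the same carbon in the alcohol. One carbon therefore lies between the group and C8 on each side. The 3-fluorophenyl ring is joined to that carbon through a ring carbon, the isopropoxy group through its oxygen.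

Either member's reaction energy is a difference between the separate, relaxed molecules of the two sides: right-hand side less left-hand side; the same structures, those optimised at B3LYP-D3(BJ)/def2-SVP, are used at both levels; the reaction energies compared are electronic ones, for the gas phase; lower means more negative or less positive, and a lower member is named only where the two differ by more than 1.0 kcal/mol.

At B3LYP-D3(BJ)/def2-SVP, 2.5 kcal/mol is computed as the reaction energy of the 3-fluorophenyl member, 0.4 kcal/mol as that of the isopropoxy member; the difference comes to 2.1 kcal/mol, and the lower value belongs to the isopropoxy member.

Taken at ωB97M-V/def2-TZVP, the reaction energy is 3.1 kcal/mol in the 3-fluorophenyl member's case and 0.9 kcal/mol in the isopropoxy member's; the isopropoxy member's reaction energy is the lower of the two, by 2.2 kcal/mol.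

The difference, the isopropoxy member's reaction energy less the 3-fluorophenyl member's, is what a formal exchange would cost or give: the isopropoxy member's reaction forwards together with the 3-fluorophenyl member's backwards.

As the level changes, the 3-fluorophenyl member's reaction energy shifts by +0.6 kcal/mol, the isopropoxy member's by +0.5 kcal/mol; the difference was -2.1 kcal/mol and becomes -2.2 kcal/mol: a change of 0.1 kcal/mol.

For this class the count runs over 249 pairs, which draw on 225 reactions: 0.5 kcal/mol is the median size of a difference's change, 0.6 kcal/mol that of a reaction energy's shift; in eight pairs out of ten the change is 1.2 kcal/mol or less; 157 pairs can be ranked at B3LYP-D3(BJ)/def2-SVP, and at ωB97M-V/def2-TZVP the ranking is unchanged in 139, reversed in none and lost, as too close, in 18; that count includes this pair.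

On a further pair from this class, the difference at B3LYP-D3(BJ)/def2-SVP serves as the estimate at ωB97M-V/def2-TZVP, to within 1.2 kcal/mol eight times out of ten; the lower member stays the lower in 139 of 157 pairs that can be ranked; for a single reaction energy the median shift is 0.6 kcal/mol, above the difference's 0.5 kcal/mol yet under two times that; what is measured is the change of level, not the error of either level.

Carried over unchanged, this pair's difference would be off by 0.1 kcal/mol, within the 1.2 kcal/mol allowed; and the isopropoxy member keeps the lower reaction energy from B3LYP-D3(BJ)/def2-SVP to ωB97M-V/def2-TZVP.

How often such an estimate holds was counted on some computed cases of the class; for further cases it may hold less often.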